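`C[C:4](=[CH2:5])[CH:2]=[O:9].C1C[CH:3]=[CH:7]1`

C5-C7 and O9-C3 are the two bonds to be made in `C[C:4](=[CH2:5])[CH:2]=[O:9].C1C[CH:3]=[CH:7]1>>C[C:4]1=[CH:2][O:9][C@@H:3]2CC[C@@H:7]2[CH2:5]1`, and what has to be broken for them?

As drawn, from left to right, this step is a hetero-Diels-Alder reaction of a heterodiene with an alkene.

No bond is lost outright on the way to the product as drawn. C5-C4 drops to a single bond, C2-O9 drops to a single bond, and C7-C3 drops to a single bond. C4-C2 rises to a double bond.

Which molecules carry these bonds? The heterodiene `[CH2:5]=[C:4](C)[CH:2]=[O:9]` is an aldehyde in which C4-C2 joins the carbon-carbon double bond C5-C4 to the carbonyl bond C2-O9. The alkene `[CH:3]1=[CH:7]CC1` is cyclobutene, with C7-C3 as the double bond of its four-membered ring. The single product `C[C:4]1=[CH:2][O:9][C@@H:3]2CC[C@@H:7]2[CH2:5]1` has a new six-membered ring of C4, C2, O9, C3, C7 and C5, fused to the four-membered ring through C7-C3.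

What sits at the reacting atoms? A methyl group stands on C4, C5 is a methylene end, and C2 carries one hydrogen. C3 and C7 each carry one hydrogen and are stereocentres in the product.

The class is one in which two molecules become one; both reaction energies are differences between the separate, relaxed molecules of the two sides, product side less reactant side; the geometries, the harmonic frequencies and the energies all come from one level, B3LYP-D3(BJ)/def2-SVP in the gas phase. A correction of +5.7 kcal/mol leads from this step's reaction energy of -34.8 kcal/mol in electronic energy to -29.1 kcal/mol with zero-point energy. The correction is a change in zero-point energy, the energy that every vibration keeps even at absolute zero: where two molecules join, part of their translation and rotation turns into new vibrations, which add to the product side's zero-point energy. Class aside, over 22,029 computed steps in which two molecules become one, none larger than 28 non-hydrogen atoms, the corrections centre on a median of +4.5 kcal/mol, with four in five between +3.4 kcal/mol and +5.6 kcal/mol; a step of an unknown class can go by this: add 4.5 kcal/mol to its electronic reaction energy, give or take 1.1 kcal/mol. That count is mostly of cycloadditions, though, and a whole class of any kind can lie outside its margin. Set apart as this class, 174 counted steps show a median correction of +5.3 kcal/mol, with +4.9 kcal/mol to +6.0 kcal/mol for four in five; this step's own correction lies inside that range. Knowing the class sharpens the estimate: add 5.3 kcal/mol to the electronic reaction energy of a further step to reach the one with zero-point energy, margin 0.7 kcal/mol (how far that range reaches from its median); neither margin says how accurate a reaction energy is at this level: each measures the spread of the correction. This step by the coarser rule: -30.3 kcal/mol, against -29.1 kcal/mol from the calculation, a gap of 1.2 kcal/mol, outside that rule's margin of 1.1 kcal/mol. Worked with the class's median, -34.8 kcal/mol plus 5.3 kcal/mol comes to -29.5 kcal/mol, 0.4 kcal/mol from the computed -29.1 kcal/mol, inside the class's margin of 0.7 kcal/mol; here the class's rule comes nearer.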